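`C/[C:8]([CH:1]=[N+:7]=[N-:6])=[CH:2]\O`

One bond has to be made in this case, C2-N6, and none has to be broken outright. The reactant `C/[C:8]([CH:1]=[N+:7]=[N-:6])=[CH:2]\O` carries a diazo group on C1, with N7 bonded to C1 and N6 as the terminal nitrogen. C1 is attached to C8, which also bears a methyl group, and C8 is doubly bonded to C2, the carbon that holds the hydroxyl group. In the product `C[C:8]1=[CH:1][N:7]=[N:6][CH:2]1O` the chain C2, C8, C1, N7, N6 has become a ring of five atoms. The drawn structures show what goes with the closure. C2-N6 forms. C2-C8 drops to a single bond, and C8-C1 rises to a double bond. C1-N7 drops to a single bond. The formal charges on N7 and N6 of the diazo group are absent in the product as drawn.

Several matters are left open by the drawings. How long is C2-N6 at successive places along the path, and what bond order does it carry there? Where on the path does the transition state lie? How high is the barrier? Does the ring closure pass through any intermediate stage?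

Two conventions are needed for what comes next. On the electronic side, the bond orders are of Wiberg's kind, in the IAO basis and the charges are IAO charges. On the energetic side, barriers are counted from the minimum at the reactant end of the path; unless something else is named they are given in electronic energy, in the gas phase, at B3LYP-D3(BJ)/def2-SVP.

As to the form of the profile, the path has a single stage. The reacting atoms form a ring of five atoms at the transition state, and the quantity to look at in it is the separation between the hydroxyl-bearing carbon and the terminal nitrogen. On the reactant side of the summit, at 24% of the stretch of the path in which the bonds change the electronic energy at B3LYP-D3(BJ)/def2-SVP in the gas phase is 21.2 kcal/mol above the minimum at the reactant end of the path, with C2-N6 at 2.40 Å (bond order 0.24).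

The location of the summit is the next matter. In the computed path, the transition state comes at 36% of the stretch of the path in which the bonds change, and judged by how far the bond changes have come, the transition state is early. The height found there is a barrier in electronic energy above the minimum at the reactant end of the path at B3LYP-D3(BJ)/def2-SVP in the gas phase that comes to 22.9 kcal/mol. A single-point treatment on the same geometries yields a barrier in electronic energy above the minimum at the reactant end of the path at ωB97M-V/def2-TZVP//B3LYP-D3(BJ)/def2-SVP in the gas phase that comes to 23.6 kcal/mol.

Beyond the summit the question is how far the new bond has come. For the closing contact, C2-N6 is half changed at 47% of the stretch of the path in which the bonds change.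

What remains is the product side of the path, where the same separation and its bond order are again the things to inspect in the closing ring. There, at 74% of the stretch of the path in which the bonds change the electronic energy at B3LYP-D3(BJ)/def2-SVP in the gas phase is 12.4 kcal/mol above the minimum at the reactant end of the path, with C2-N6 at 1.81 Å (bond order 0.75).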